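We begin at the reactant end of the path, with the two partners drawn side by side on the board: `C[Si:3]Cl.C[SiH:7](C)c1cc(F)cc(F)c1>>C[Si@@H:3](Cl)[Si:7](C)(C)c1cc(F)cc(F)c1`. The step drawn here, read from left to right, is an insertion of a silylene into the Si-H bond of a hydrosilane. The silylene in this step bears a chlorine atom on its silicon.

Let us read the left-hand side atom by atom. The silylene `C[Si:3]Cl` has Si3 in the middle, and Si3 carries one methyl group and one chlorine atom. Those two groups are all that we draw on that silicon. The hydrosilane `C[SiH:7](C)c1cc(F)cc(F)c1` has Si7 in the middle, and Si7 carries two methyl groups, a phenyl ring with two fluorine atoms on it, and H7.

Now the right-hand side, `C[Si@@H:3](Cl)[Si:7](C)(C)c1cc(F)cc(F)c1`. Si3 has kept its methyl group and its chlorine atom, and it now holds the former H7 and Si7 as well, four different groups in all. Si7 has kept its two methyl groups and its ring, and its fourth bond goes to Si3. Comparing the two sides, we count three bonds that change: Si3-Si7 forms, Si3-H7 forms, Si7-H7 breaks. The methyl groups, the chlorine atom and the ring carry the same bonds on both sides of the drawing. H7 is the atom that changes partners and Si3 is the atom that gains two bonds, so those are the two atoms we watch.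

We agree on our terms for the walk along the path: unless something else is named, barriers are counted from the complex of the two partners and given in electronic energy, in the gas phase, at B3LYP-D3(BJ)/def2-SVP. As for how far a bond has come, by bond order is meant the Wiberg bond order in the IAO basis.

Our eyes go to H7 and its two silicon neighbours, Si3 and Si7: the point at 50% of the stretch of the path in which the bonds change has an electronic energy at B3LYP-D3(BJ)/def2-SVP in the gas phase of 12.5 kcal/mol above the complex of the two partners, with 2.47 Å for Si3-Si7 (bond order 0.52), 1.69 Å for Si3-H7 (0.54), 1.69 Å for Si7-H7 (0.39).

Where does the transition state lie? The transition state is reached at 55% of the stretch of the path in which the bonds change. How high does it stand? The calculation gives a barrier that comes to 12.7 kcal/mol above the complex of the two partners, in electronic energy at B3LYP-D3(BJ)/def2-SVP in the gas phase. Beside it we write a barrier that comes to 9.6 kcal/mol above the complex of the two partners, in electronic energy at ωB97M-V/def2-TZVP//B3LYP-D3(BJ)/def2-SVP in the gas phase.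

How far have the bond changes come at this saddle point? Judged by how far the bond changes have come at the transition state, 53% on average (under 40% early, over 60% late), the transition state is central; the per cent of the stretch says where it lies on the way, which is another measure. Along the path the bonds change in one stage.

We go on to the tail of the stretch and look at Si7 and H7 again, with Si3 beside them: the point at 97% of the stretch of the path in which the bonds change has an electronic energy at B3LYP-D3(BJ)/def2-SVP in the gas phase of 2.0 kcal/mol below the complex of the two partners, with 2.34 Å for Si3-Si7 (bond order 0.87), 1.54 Å for Si3-H7 (0.87), 2.39 Å for Si7-H7 (0.04).

The point at 97% of that stretch is not the path's end: its energy stands 34.2 kcal/mol above the minimum at the product end of the path. The computed step has a reaction energy of -36.2 kcal/mol between the minima at the two ends of the path, in electronic energy at B3LYP-D3(BJ)/def2-SVP in the gas phase.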